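Look at which groups sit around the reacting atoms in this step as drawn: `[H]/[N:5]=[C:2](\N)[C:7](=C)[C:1]#N>>C=[C:7]=[C:2](N)[NH:5][C:1]#N`. By its class are meant the steps of two public data sets, computed anew, that share its pattern of bonds formed, broken and changed in order between the same elements.

Start on the left with `[H]/[N:5]=[C:2](\N)[C:7](=C)[C:1]#N`, an amidine. What does its central carbon carry? C2 has three neighbours: an amino group, the imine nitrogen N5 and the vinyl carbon C7. N5 is joined to C2 by a double bond and carries one hydrogen. C7 has a double bond to a terminal methylene group and single bonds to C2 and C1. And C1? That is the carbon of a cyano group, triple-bonded to its unlabelled nitrogen. C2 stands between C7 and N5, and this places the cyano group on the neighbouring carbon of the amidine unit.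

What kind of step is it? One molecule goes in and one comes out, with the same atoms on both sides, so this is an isomerisation. Which bonds have to change? The cyano group is on C7 in the reactant and on N5 in the product: C7-C1 breaks and N5-C1 forms. In the same step, C2-C7 rises to a double bond and C2-N5 drops to a single bond. The amino group on C2, the hydrogen on N5 and the methylene group on C7 keep their bonds as drawn, and C1 keeps its triple bond to nitrogen. And at the saddle point? There the reacting atoms N5, C2, C7 and C1 form a ring of four atoms.

What is new in the product, `C=[C:7]=[C:2](N)[NH:5][C:1]#N`? It is an allene with a cyano group on nitrogen: C7 now bears two double bonds, one to the methylene carbon and one to C2, and N5 now bears C1.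

Gas phase, electronic energies, barriers from the minimum at the reactant end of the path; the geometries come from B3LYP-D3(BJ)/def2-SVP. At M06-2X/def2-TZVP this step's barrier is 69.4 kcal/mol, at ωB97M-V/def2-TZVP 69.3 kcal/mol: a move by -0.1 kcal/mol. Its class, 282 steps computed alike, has a median of -0.1 kcal/mol for that change, with eight of ten from -0.8 kcal/mol to +1.0 kcal/mol: this step lies inside that span. The class's median move, -0.1 kcal/mol, is small: what counts on a next step of this class computed alike is the allowance: the barrier at M06-2X/def2-TZVP with the median added came within 1.1 kcal/mol of the barrier at ωB97M-V/def2-TZVP in eight of ten or more of these steps. For this step too the sum came within the allowance: 69.3 kcal/mol, 0.0 kcal/mol from its barrier at ωB97M-V/def2-TZVP; without the median added the miss is 0.1 kcal/mol; this step is one of the 282 steps counted.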